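Notes on one carbon-carbon fragmentation step, drawn with its labels: `C=[CH:5][C@H:1](C)[C:4](O)(O)[CH:7]=O>>C[CH:1]=[C:4](O)O.C=[CH:5][CH:7]=O`.

The forecaster pictured a four-center array of C5, C1, C4 and C7 that would reorganize in one concerted shift.

Before going on, I should read the drawing properly. In `C=[CH:5][C@H:1](C)[C:4](O)(O)[CH:7]=O`, C1 carries a methyl group and the vinyl group through C5. C1 is bonded to C4, which carries two hydroxyl groups, and C4 is bonded to the aldehyde carbon C7. Two bonds break, C1-C5 and C4-C7. One bond forms, C7-C5, and C4-C1 rises to a double bond. Neither the vinyl double bond nor the carbonyl double bond takes part in the drawn changes. The two hydroxyl groups stay on C4 in `C[CH:1]=[C:4](O)O`, and C5 and C7 end up joined in `C=CC=O`. The stereocentre at C1 is gone in the product.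

The forecaster reasoned that thermal four-center shifts of this kind were disfavored by orbital symmetry. It expected that constraint to govern the height of the barrier. The two hydroxyl groups on C4 should donate into the developing C4-C1 double bond. The methyl group on C1 should help the alkene-like character at that carbon. The carbonyl at C7 should accept some electron density as C5 came near. The forecaster judged that this polarization would soften the barrier without removing the four-center constraint.

Both breaking bonds should be stretched at the transition state. The forecaster expected C1-C5 to be the longer of the two. Its cleavage would be compensated by the new contact between C5 and C7. Hydroxyl donation would help the cleavage of C4-C7. The forecaster reasoned that bond making on the product side would keep pace with bond breaking on the reactant side. That would put the transition state centrally along the path.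

Now the calculation, one item at a time, with energies up front. The convention for these notes: the level is ωB97M-V/def2-TZVP//B3LYP-D3(BJ)/def2-SVP in the gas phase and the energies are given in electronic energy, unless something else is named; a barrier is counted from the minimum at the reactant end of the path.

For the step as a whole, the calculation gives a reaction energy in electronic energy between the minima at the two ends of the path at ωB97M-V/def2-TZVP//B3LYP-D3(BJ)/def2-SVP in the gas phase that comes to 15.0 kcal/mol. The climb to the saddle point comes out as a barrier of 78.0 kcal/mol in electronic energy above the minimum at the reactant end of the path at ωB97M-V/def2-TZVP//B3LYP-D3(BJ)/def2-SVP in the gas phase. The blind forecast of 58.0 kcal/mol for the barrier in electronic energy above the minimum at the reactant end of the path at ωB97M-V/def2-TZVP//B3LYP-D3(BJ)/def2-SVP in the gas phase came out 20.0 kcal/mol too low.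

On to the geometry. Take the aldehyde side: the path opens with C4-C7 at 1.54 Å at the reactant end of the path and reaches C4-C7 at 1.64 Å at the transition state. The forecast of 2.05 Å for C4-C7 came out 0.41 Å too long.

Over on the methyl-bearing side, the optimised structures go from C1-C5 at 1.51 Å at the reactant end of the path to C1-C5 at 1.96 Å at the transition state. The forecast of 2.15 Å for C1-C5 came out 0.19 Å too long.

The new bond appears with C7-C5 at 1.62 Å, and the path finishes with C7-C5 at 1.48 Å at the product end of the path.

Next, the motion across the saddle point, which has a single imaginary frequency of 657i cm-1. Of the stretching of the three forming and breaking bonds in the imaginary mode, C1-C5 makes up 48%.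

For bonds and atoms, by bond order is meant the Wiberg bond order in the IAO basis, by charge the IAO charge, at B3LYP-D3(BJ)/def2-SVP.

Charges, one carbon at a time. The aldehyde carbon has 0.24 e on C7 at the reactant end of the path and 0.14 e on C7 at the transition state. The methyl-bearing carbon has -0.11 e on C1 at the reactant end of the path and 0.02 e on C1 at the transition state. The hydroxyl-bearing carbon has 0.37 e on C4 at the reactant end of the path and 0.36 e on C4 at the transition state. The vinyl carbon has -0.13 e on C5 at the reactant end of the path and -0.17 e on C5 at the transition state.

Bond orders come next. The four-atom ring at the saddle point has C7-C5 with a bond order of 0.78 and C4-C7 with a bond order of 0.74. Its other two sides have C1-C5 with a bond order of 0.45 and C4-C1 with a bond order of 1.02.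

How far has each bond come? C7-C5 has made 73% of its change in bond order, while C4-C7 has made 19% of its change in bond order. Then there is the remaining bond: C1-C5 has made 55% of its change in bond order. The making of C7-C5 thus runs ahead of both cleavages, where the forecaster had expected it only to keep pace with them. On average the three forming and breaking bonds stand at 49% of their change in bond order. The structure also has a synchronicity of 0.70 at the transition state. On the look of the saddle point, the blind forecast that the transition state would be central holds: this is a central transition state.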